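What barrier does this step have, and what can I carry from it to the next step of its kind?

Start with the drawing, `C[C:7]1(C)[N:4]=[N:5][C:9](C[N+](=O)[O-])(C[N+](=O)[O-])[S:6]1>>C[C:7](C)=[S+:6][C-:9](C[N+](=O)[O-])C[N+](=O)[O-].[N:4]#[N:5]`, and with what sits on the two carbons that flank the nitrogens: C7 carries two methyl groups, and C9 carries two nitromethyl groups. Each nitromethyl group is a methylene joined to a nitro group, and that methylene stands between C9 and the nitro nitrogen. Neither C7 nor C9 bears a hydrogen atom.

The step drawn here, read from left to right, is a loss of dinitrogen from a 2,5-dihydro-1,3,4-thiadiazole to a reactive thiocarbonyl ylide, which goes on to a thiirane in the Barton-Kellogg olefination.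

Now the reactant, `C[C:7]1(C)[N:4]=[N:5][C:9](C[N+](=O)[O-])(C[N+](=O)[O-])[S:6]1`. It holds a five-membered ring of C7, N4, N5, C9 and S6. N4 and N5 share a double bond; N4 has C7 as its other neighbour, and N5 has C9. S6 bridges the two carbons through single bonds, and the molecule carries no net charge, its formal charges lying in the nitro groups.

Two bonds break in this step, C7-N4 and N5-C9, and the ring opens. N4 and N5 leave as `N#N`, with a triple bond joining them. C7-S6 rises to a double bond in `C[C:7](C)=[S+:6][C-:9](C[N+](=O)[O-])C[N+](=O)[O-]`, an open chain running from C7 through S6 to C9. There S6 bears a positive formal charge, C9 bears a negative one, and the neighbours of C9 are S6 and the two methylene carbons.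

Geometries from B3LYP-D3(BJ)/def2-SVP; on them electronic energies in the gas phase, barriers from the reactant at its lowest located minimum.

This step's barrier is 25.3 kcal/mol at B3LYP-D3(BJ)/def2-SVP and 30.6 kcal/mol at ωB97M-V/def2-TZVP: it moves by +5.3 kcal/mol.

Over 36 steps of the class, computed alike, that change has a median of +4.7 kcal/mol; its middle eight tenths run from +2.7 kcal/mol to +5.6 kcal/mol: this step lies inside that span.

For a next step of this class computed alike, add the class's median to its barrier at B3LYP-D3(BJ)/def2-SVP and allow 2.0 kcal/mol either way for the barrier at ωB97M-V/def2-TZVP: in eight of ten cases or more a counted step stayed within the allowance.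

This step's own barriers, 25.3 kcal/mol at B3LYP-D3(BJ)/def2-SVP and 30.6 kcal/mol at ωB97M-V/def2-TZVP, differ by 5.3 kcal/mol; after the median is added the sum, 30.0 kcal/mol, stands 0.6 kcal/mol away, within the allowance.

This step is itself among the 36 steps counted.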